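`CC(C)/[CH:1]=[S+:7]/[O-:4].C/[CH:5]=[CH:9]/c1ccoc1`

Start with who sits where. One partner has an isopropyl group on C1; C1 also carries one hydrogen and a double bond to S7. S7 bears a formal plus charge and is joined to O4, which bears a formal minus charge. The other partner is an alkene drawn trans: C5 bears a methyl group, C9 bears a furan ring, and each of these two carbons carries one hydrogen. The furan is tied to C9 through a ring carbon one atom away from the ring oxygen, so the furan oxygen is outside the set of reacting atoms.

Written out with labels, the step is `CC(C)/[CH:1]=[S+:7]/[O-:4].C/[CH:5]=[CH:9]/c1ccoc1>>CC(C)[C@@H:1]1[S:7][O:4][C@H:5](C)[C@H:9]1c1ccoc1`.

Now follow the atoms across the arrow. C1 ends up bonded to C9, so C1-C9 is a new bond. O4 ends up bonded to C5, so O4-C5 is a new bond as well. C1-S7 drops to a single bond, and C9-C5 drops to a single bond. S7 and O4 stay joined, and the product as drawn has no formal charges. Two new bonds on one pair of partners close a ring in the product: five atoms, running C1, S7, O4, C5, C9, with three carbons, one sulfur and one oxygen, and no double bond inside it. Each ring carbon keeps its group: isopropyl on C1, methyl on C5, furan on C9. The product is drawn with a defined configuration at all three. Every atom of both partners is still there in the product.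

In the calculation, the reacting atoms at the saddle point form a ring of five atoms, and the shape is endo. Endo and exo go by the alkene's methyl group here, and not by its aryl group.

Each number in a solvent rests on single points at the gas-phase geometries, in electronic energy at B3LYP-D3(BJ)/def2-SVP, and is set against the gas phase; the barrier is counted from the complex of the two partners; up to 0.5 kcal/mol counts as about the same.

The calculation finds a barrier of 16.9 kcal/mol in the gas phase for this step.

In acetonitrile the conductor-like model raises the barrier by 1.1 kcal/mol and SMD raises it by 0.9 kcal/mol.

In toluene the conductor-like model raises the barrier by 0.6 kcal/mol and SMD raises it by 0.5 kcal/mol: the second counts as about the same as in the gas phase.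

Between the two solvents in the conductor-like model the barrier differs by 0.5 kcal/mol, which counts as about the same.

The charges are IAO charges.

The labelled atoms are C1, S7 and O4 of the isopropyl-bearing partner and C5 and C9 of the alkene; C1-C9 and O4-C5 are the new bonds, and C1-S7 and C9-C5 each drop to a single bond.

Signs aside, the labelled atoms bear 0.53 e less charge at the transition state than at the reactant end of the path.

Take 100 steps computed alike whose labelled atoms bear over 0.10 e less charge, signs aside, at the transition state: acetonitrile in the conductor-like model lowers the barrier in 31 of them, leaves it about the same in 35 and raises it in 34; this step is among the 34 with the higher barrier; in SMD acetonitrile raises this step's barrier. A basis as small as def2-SVP describes oxidised sulfur poorly. On the same geometries the more reliable ωB97M-V/def2-TZVP gives this step a gas-phase barrier of 24.5 kcal/mol.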